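Notes to self on `C[C:6](=[C:4](N)[CH3:3])[CH3:7]>>C[C:6]([C:4](N)=[CH2:3])=[CH2:7].[H][H]`. The forecaster's first thought on seeing the structures was that two strong bonds from carbon to hydrogen would have to give in one motion. The forecaster reasoned that this alone should make the barrier very high. The forecaster also thought that the diene plus dihydrogen would be the poorer energetic bargain next to the reactant, and it reasoned that this should push the barrier up further. For the two breaking bonds the forecaster expected a marked stretch beyond a normal bond from carbon to hydrogen. The forecaster argued that the amino group on C4 should loosen C3-H3. On the look of the transition state, the forecaster reasoned that a step costing so much energy should have a late saddle point.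

What the drawings themselves say, for my own bookkeeping. The reactant is `C[C:6]([CH3:7])=[C:4]([CH3:3])N`, and the products are `[CH2:7]=[C:6](C)[C:4](=[CH2:3])N` and `[H][H]`. C3 and C7 are methyl carbons on C4 and C6, the two carbons of the double bond, and C4 also carries the amino group. C3-H3 breaks and C7-H7 breaks, while H3-H7 forms. In the drawn structures C4-C6 drops to a single bond, C3-C4 rises to a double bond and C7-C6 rises to a double bond. The reacting atoms H3, C3, C4, C6, C7 and H7 make a ring of six at the transition state.

Bond orders (Wiberg, IAO basis) and IAO charges are ours, at B3LYP-D3(BJ)/def2-SVP on the geometries of the RGD1 data set. The saddle point and the energies are that set's own: electronic energies at B3LYP-D3/TZVP in the gas phase, each side as the set optimised it, each molecule on its own. The set assigned the saddle point to this reaction with a trained classifier, and it reports no path followed from it at a DFT level.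

Geometry comes ahead of the energies in these notes. On the amino side, the optimised saddle point has C3-H3 measuring 1.59 Å at the transition state. The forecast of 1.50 Å for C3-H3 came out 0.09 Å too short, which counts as a hit. On the other methyl group the calculation finds C7-H7 measuring 1.65 Å. For that bond, the forecast of 1.54 Å for C7-H7 came out 0.11 Å too short, which counts as a hit. Between the two hydrogens the same structure shows H3-H7 measuring 0.93 Å.

Next question: how far has each bond come at the saddle point? In shares of bond order: C3-H3 has made 61% of its change in bond order, and C7-H7 has made 64% of its change in bond order. For the new bond, H3-H7 has made 54% of its change in bond order. On average the three forming and breaking bonds stand at 60% of their change in bond order. The carbon skeleton at that point has a C3-C4 bond order of 1.38, a C4-C6 bond order of 1.33 and a C7-C6 bond order of 1.47. As to where the saddle point sits: the blind forecast that the transition state would be late does not hold: the saddle point is central.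

Now the energies. Computed for the step is a reaction energy of 33.8 kcal/mol. The back reaction has a reverse barrier above the separate products that comes to 30.4 kcal/mol. In the forward direction the data set has a barrier above the reactant that comes to 64.2 kcal/mol. Against that number, the blind forecast of 72.0 kcal/mol for the barrier came out 7.8 kcal/mol too high.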